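In `CC(=O)N[CH:1]=[CH2:6].CC(C)[C:8](=[O:9])[O:3][OH:4]>>CC(=O)N[C@@H:1]1[CH2:6][O:4]1.CC(C)[C:8]([OH:9])=[O:3]` three bonds have to be made and two broken: C6-O4, C1-O4 and H4-O9 form, while O4-H4 and O4-O3 break. As drawn, from left to right, this step is an epoxidation of an alkene by a peracid (the Prilezhaev reaction).

C1 carries the amide nitrogen, and C6 is the methylene end of the double bond. O4 is the peroxide oxygen that carries H4; O3 links it to the carbonyl carbon C8, which also bears O9. On the product side O4 bridges C1 and C6 in a three-membered ring, and the former H4 stands on O9 of the carboxylic acid. In the drawn structures C6-C1 drops to a single bond, O3-C8 rises to a double bond and C8-O9 drops to a single bond.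

The saddle point and the minima on both sides were optimised at B3LYP-D3(BJ)/def2-SVP, and every other level here is a single point on those structures. How high is the saddle point above the separated molecules, what reaction energy lies between the two sides, and how far do these numbers differ from level to level?

What follows is electronic energy at B3LYP-D3(BJ)/def2-SVP in the gas phase, with each barrier counted from the separated molecules, wherever nothing else is named. For the saddle point the calculation gives a 10.6 kcal/mol barrier in electronic energy above the separated molecules at B3LYP-D3(BJ)/def2-SVP in the gas phase. The two sides of the step are separated by a reaction energy of -44.0 kcal/mol in electronic energy between the separate, relaxed molecules of the two sides at B3LYP-D3(BJ)/def2-SVP in the gas phase.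

A change of basis set comes next, and its single point yields an 8.9 kcal/mol barrier in electronic energy above the separated molecules at B3LYP-D3(BJ)/6-31G(d)//B3LYP-D3(BJ)/def2-SVP in the gas phase. For the two sides of the step, the same single points yield a reaction energy of -42.4 kcal/mol in electronic energy between the separate, relaxed molecules of the two sides at B3LYP-D3(BJ)/6-31G(d)//B3LYP-D3(BJ)/def2-SVP in the gas phase. How large is the shift in the barrier? With B3LYP-D3(BJ)/def2-SVP as the reference, B3LYP-D3(BJ)/6-31G(d)//B3LYP-D3(BJ)/def2-SVP gives a barrier, counted from the separated molecules, that is 1.7 kcal/mol lower, in electronic energy in the gas phase.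

The remaining level changes both the functional and the basis set. On the same structures the calculation arrives at a 22.7 kcal/mol barrier in electronic energy above the separated molecules at ωB97M-V/def2-TZVP//B3LYP-D3(BJ)/def2-SVP in the gas phase. Its figure for the two sides is a reaction energy of -46.6 kcal/mol in electronic energy between the separate, relaxed molecules of the two sides at ωB97M-V/def2-TZVP//B3LYP-D3(BJ)/def2-SVP in the gas phase. And the shift in the barrier here? With B3LYP-D3(BJ)/def2-SVP as the reference, ωB97M-V/def2-TZVP//B3LYP-D3(BJ)/def2-SVP gives a barrier, counted from the separated molecules, that is 12.1 kcal/mol higher, in electronic energy in the gas phase.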